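At the reactant end of the path, each bond stands as drawn in `O=[N+]([O-])/[CH:2]=[CH:5]\[CH2:7][O:1][C:6](C(F)(F)F)=[NH:8]`. The step as a whole is `O=[N+]([O-])/[CH:2]=[CH:5]\[CH2:7][O:1][C:6](C(F)(F)F)=[NH:8]>>O=[N+]([O-])[C@@H:2]([NH:8][C:6](C(F)(F)F)=[O:1])[CH:5]=[CH2:7]`. As drawn, from left to right, this step is a [3,3]-sigmatropic rearrangement of an allylic imidate to an amide (the Overman type). In the reactant, O1 links two carbons: C6, which carries the trifluoromethyl group and a double bond to N8, and the methylene carbon C7. C7 is joined to C5, and C5 is double-bonded to C2, the carbon that bears the nitro group. N8 carries one hydrogen. Read along the chain, N8, C6, O1, C7, C5 and C2 make up six atoms, and the two ends of that chain, N8 and C2, are bonded to each other in the product `[CH2:7]=[CH:5][C@H:2]([NH:8][C:6](=[O:1])C(F)(F)F)[N+](=O)[O-]`. Comparing the two sides atom by atom gives the drawn changes. N8-C2 forms. O1-C7 breaks. C6-O1 rises to a double bond, and N8-C6 drops to a single bond. C6 thus ends as the carbonyl carbon of an amide. C7-C5 rises to a double bond, and C5-C2 drops to a single bond. In the product, C2 carries four different groups: a hydrogen, the nitro group, N8 and the vinyl group made up of C5 and C7.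

Energies and bond orders now enter. Energies are given in electronic energy at B3LYP-D3(BJ)/def2-SVP in the gas phase and a barrier is counted from the minimum at the reactant end of the path, unless something else is named. Bond orders are Wiberg bond orders in the IAO basis. Along the climb, the two bonds to look at are N8-C2 and O1-C7: at 24% of the stretch of the path in which the bonds change, the electronic energy at B3LYP-D3(BJ)/def2-SVP in the gas phase is 30.5 kcal/mol above the minimum at the reactant end of the path, with N8-C2 at 2.23 Å (bond order 0.16), O1-C7 at 1.67 Å (0.71). How high is the barrier? The calculation finds a barrier of 36.5 kcal/mol in electronic energy above the minimum at the reactant end of the path at B3LYP-D3(BJ)/def2-SVP in the gas phase. Right beside it stands a barrier of 42.1 kcal/mol in electronic energy above the minimum at the reactant end of the path at ωB97M-V/def2-TZVP//B3LYP-D3(BJ)/def2-SVP in the gas phase. At that saddle point, the reacting atoms N8, C6, O1, C7, C5 and C2 form a ring of six atoms in the chair shape. Where on the way does the transition state lie? The transition state comes at 45% of the stretch of the path in which the bonds change. How far has the bond change as a whole come there? The two forming and breaking bonds have made 44% of their change in bond order at the transition state, on average: by that measure (under 40% early, over 60% late) it is central; where it lies on the way, in per cent of the stretch, is another measure. The path runs in one stage. Then N8-C2 and O1-C7 come back into view: at 96% of the stretch of the path in which the bonds change, the electronic energy at B3LYP-D3(BJ)/def2-SVP in the gas phase is 9.0 kcal/mol above the minimum at the reactant end of the path, with N8-C2 at 1.51 Å (bond order 0.95), O1-C7 at 2.30 Å (0.05). From the point at 96% of that stretch the energy has 23.5 kcal/mol yet to fall to the minimum at the product end of the path. The step carries a -14.5 kcal/mol reaction energy in electronic energy between the minima at the two ends of the path at B3LYP-D3(BJ)/def2-SVP in the gas phase.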